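How high is the barrier that a ring of this amide has to cross when it folds? The molecule is `[CH2:6]1[CH2:3][CH2:7][N:2]([C:1]([CH2:9]N(c2cc(c(Cl)cc2)Cl)C)=O)[C@@H:5]([CH2:4]1)[CH2:8]N1CCCC1`. The motion is a piperidine ring passing out of its chair. That ring holds N2, C5, C4, C6, C3 and C7 in that order, and the moving part runs along C7-C3-C6-C4-C5-N2. The neural network potential OrbMol v2 provided both geometries and energies. Around the ring the drawing places its groups plainly. N2 carries an acyl group through C1, the carbonyl carbon, and C1 is bonded to C9. C9 leads on to an amine nitrogen that bears a methyl group and a dichlorophenyl ring. C5, a ring carbon beside N2, carries C8, and C8 leads to the nitrogen of a pyrrolidine ring. C7, on the other side of N2, carries only hydrogens, as do C3, C6 and C4 along the far side of the ring.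

The drawing leaves several matters open. Does C8 point up from the ring or out along its rim? Which shape does the ring reach once it leaves the chair? Does N2 keep its bonds in a common plane along the way, and does the amide hold its geometry about C1-N2? How deep is the pucker at each point? The potential was trained to match ωB97M-V with def2-TZVPD.

In the chair, C8 on C5 is axial. The path starts from this chair, which need not be the lower one. From the chair the ring moves to a twist-boat. The angle sum at N2 is about 360° in the chair, 360° at the saddle and about 360° in the twist-boat. The twist about C1-N2 (zero when flat) measures about 5° in the transition state. The total pucker of the ring goes from 0.54 Å in the chair to 0.52 Å at the saddle point and to 0.71 Å in the twist-boat.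

Gas-phase electronic energy is meant, measured from the first minimum, unless said otherwise. On this path the ring crosses a 9.0 kcal/mol barrier in electronic energy, alongside a barrier of 9.1 kcal/mol in free energy at 298 K, low modes after Grimme. A single initial conformer lies behind the barrier. The step ends 4.6 kcal/mol above its start in electronic energy. The free energy of the step at 298 K comes to 4.5 kcal/mol. The twist-boat then faces a return barrier of 4.4 kcal/mol in electronic energy. Other ways out of this chair, and the other chair, were not computed.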